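Start with the reactant as drawn, `CN(C)[C@:9](C)([CH2:1][CH:5]=[CH2:4])[CH:7]=[CH2:3]`. C9 is a carbon with four different partners: a dimethylamino group, a methyl group, the vinyl group made of C7 and C3, and the allyl chain that begins at C1 and runs on through C5 to C4. Two terminal alkene ends, C3 and C4, therefore sit at the tips of a chain of six carbons, with C9 and C1 joined in the middle.

In the product, `CN(C)/[C:9](C)=[CH:7]/[CH2:3][CH2:4][CH:5]=[CH2:1]`, the connection has moved. The bond C4-C3 forms and the bond C1-C9 breaks. C9-C7 rises to a double bond and C7-C3 drops to a single bond, so the nitrogen now stands on an alkene carbon. On the allyl side C5-C1 rises to a double bond and C4-C5 drops to a single bond, which leaves a fresh terminal alkene at the other end of the chain. At the saddle point the reacting atoms form a ring of six atoms, in the boat shape. The saddle point and the minima on both sides were optimised at B3LYP-D3(BJ)/def2-SVP; each other level is a single point on those geometries.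

How high is the climb, and how much does the answer depend on the level named beside it? A word on conventions comes in here: unless something else is named, an energy here is an electronic energy at B3LYP-D3(BJ)/def2-SVP in the gas phase, and a barrier is counted from the reactant at its lowest located minimum.

The shifts come ahead of the barriers. With the same basis set, going from B3LYP-D3(BJ)/def2-SVP to B3LYP/def2-SVP//B3LYP-D3(BJ)/def2-SVP, in electronic energy in the gas phase, raises the barrier, counted from the reactant at its lowest located minimum, by 1.6 kcal/mol. For the next level, going from B3LYP-D3(BJ)/def2-SVP to M06-2X/6-311+G(d,p)//B3LYP-D3(BJ)/def2-SVP, in electronic energy in the gas phase, raises the barrier, counted from the reactant at its lowest located minimum, by 8.5 kcal/mol. Then come two levels whose names are related. For one of them, going from B3LYP-D3(BJ)/def2-SVP to ωB97X-D/def2-SVP//B3LYP-D3(BJ)/def2-SVP, in electronic energy in the gas phase, raises the barrier, counted from the reactant at its lowest located minimum, by 10.0 kcal/mol. For its relative, going from B3LYP-D3(BJ)/def2-SVP to ωB97M-V/def2-TZVP//B3LYP-D3(BJ)/def2-SVP, in electronic energy in the gas phase, raises the barrier, counted from the reactant at its lowest located minimum, by 10.7 kcal/mol.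

What are the barriers themselves? The calculation gives a barrier of 32.8 kcal/mol in electronic energy above the reactant at its lowest located minimum at B3LYP-D3(BJ)/def2-SVP in the gas phase for the rearrangement. The second entry is a barrier of 34.4 kcal/mol in electronic energy above the reactant at its lowest located minimum at B3LYP/def2-SVP//B3LYP-D3(BJ)/def2-SVP in the gas phase. Next stands a barrier of 41.3 kcal/mol in electronic energy above the reactant at its lowest located minimum at M06-2X/6-311+G(d,p)//B3LYP-D3(BJ)/def2-SVP in the gas phase. The fourth value computed is a barrier of 42.8 kcal/mol in electronic energy above the reactant at its lowest located minimum at ωB97X-D/def2-SVP//B3LYP-D3(BJ)/def2-SVP in the gas phase. The list closes with a barrier of 43.6 kcal/mol in electronic energy above the reactant at its lowest located minimum at ωB97M-V/def2-TZVP//B3LYP-D3(BJ)/def2-SVP in the gas phase.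

What does the exchange of bonds return once the product has relaxed? At the geometry's own level the step comes with a -9.1 kcal/mol reaction energy in electronic energy between the separate, relaxed molecules of the two sides at B3LYP-D3(BJ)/def2-SVP in the gas phase. The single points then yield a -11.5 kcal/mol reaction energy in electronic energy between the separate, relaxed molecules of the two sides at B3LYP/def2-SVP//B3LYP-D3(BJ)/def2-SVP in the gas phase. After it comes a -6.0 kcal/mol reaction energy in electronic energy between the separate, relaxed molecules of the two sides at M06-2X/6-311+G(d,p)//B3LYP-D3(BJ)/def2-SVP in the gas phase. The remaining pair begins with a -8.4 kcal/mol reaction energy in electronic energy between the separate, relaxed molecules of the two sides at ωB97X-D/def2-SVP//B3LYP-D3(BJ)/def2-SVP in the gas phase. It ends with a -6.3 kcal/mol reaction energy in electronic energy between the separate, relaxed molecules of the two sides at ωB97M-V/def2-TZVP//B3LYP-D3(BJ)/def2-SVP in the gas phase.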